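In `C[C:4]#[N+:8][O-:7].COC(=O)[C:3](C(F)F)=[O:6]>>COC(=O)[C@@:3]1(C(F)F)[O:7][N:8]=[C:4](C)[O:6]1`, the bonds that have to form are C4-O6 and O7-C3. Nothing has to break outright as drawn: C4-N8 is triple on the left and double on the right, and O6-C3 drops to a single bond. The product holds a five-membered ring. As drawn, from left to right, this step is a 1,3-dipolar cycloaddition of a nitrile oxide to a carbonyl group.

Partner A is `C[C:4]#[N+:8][O-:7]`, which bears C4, O7 and N8, and partner B is `COC(=O)[C:3](=[O:6])C(F)F`, which bears C3 and O6. Which groups stand on the reacting atoms? C4 bears a methyl group. C3 bears the ester group and a difluoromethyl group, and O6 is the carbonyl oxygen on C3, which puts a second carbonyl group, that of the ester, next to the reacting one. N8 carries the formal positive charge and O7 the formal negative one.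

How long are the two new bonds at the saddle point? At the transition state the reacting atoms form a ring of five atoms. The optimised structure has lengths of 1.97 Å for C4-O6 and 2.08 Å for O7-C3 at the transition state. The path ends with C4-O6 measuring 1.36 Å at the product end of the path and O7-C3 measuring 1.43 Å.

Next come bond orders and charges: charges are IAO charges and bond orders are Wiberg bond orders in the IAO basis, at B3LYP-D3(BJ)/def2-SVP. How far has each new bond come? The calculation finds a C4-O6 bond order of 0.30 at the transition state and an O7-C3 bond order of 0.31. C4-O6 has made 28% of its change in bond order, and O7-C3 has made 30% of its change in bond order. The pair shows a synchronicity of 0.98 at the transition state. Among the bonds already present, the saddle point has a C4-N8 bond order of 2.17 at the transition state, an O6-C3 bond order of 1.56 and an N8-O7 bond order of 1.30.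

Where does this place the saddle point between the two ends of the path? The saddle point is early, and the path has a single stage.

Which partner gives electrons on the way there? Partner A has given up 0.17 e of charge at the transition state, and partner B has taken up 0.17 e of charge at the transition state. Atom by atom, the calculation has 0.05 e on C4 at the reactant end of the path and 0.21 e on C4 at the transition state.

How high is the climb to this saddle point? What follows is free energy (low modes after Grimme, 1 atm) at PBE0-D3(BJ)/def2-SVP on geometries from B3LYP-D3(BJ)/def2-SVP in the gas phase, with each barrier counted from the complex of the two partners, wherever nothing else is named. The calculation gives a barrier that comes to 12.3 kcal/mol above the complex of the two partners, in free energy (low modes after Grimme, 1 atm) at PBE0-D3(BJ)/def2-SVP//B3LYP-D3(BJ)/def2-SVP in the gas phase. Where does the step end? The computed path closes with a reaction energy of -29.3 kcal/mol between the minima at the two ends of the path, in free energy (low modes after Grimme, 1 atm) at PBE0-D3(BJ)/def2-SVP//B3LYP-D3(BJ)/def2-SVP in the gas phase.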